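Two new bonds have to be made in `C[CH:2]=[N+:3]=[N-:8].C[C:9](C1CC1)=[CH2:1]>>C[C@H:2]1[N:3]=[N:8][C@@:9](C)(C2CC2)[CH2:1]1`: C2-C1 and N8-C9. As drawn, from left to right, this step is a 1,3-dipolar cycloaddition of a diazo compound to an alkene. On the left stands the diazo compound `C[CH:2]=[N+:3]=[N-:8]`. Its chain runs from C2, which carries a methyl group and one hydrogen, through N3 to the end nitrogen N8; as drawn, N3 bears the positive charge and N8 the negative one. Its partner is the alkene `[CH2:1]=[C:9](C)C1CC1`. C1 is the bare methylene end of that double bond, and C9 carries a methyl group and a three-membered carbon ring, the cyclopropyl group. On the right stands `C[C@@H:2]1[CH2:1][C@:9](C)(C2CC2)[N:8]=[N:3]1`, a five-membered ring that runs C2, N3, N8, C9, C1 and back to C2. Each end of the diazo chain picks up one end of the alkene: C2 is joined to C1, and N8 is joined to C9. The methyl and the cyclopropyl group stay on C9, so C9 ends up as a ring carbon with no hydrogen on it. In the same drawing C2-N3 drops to a single bond, and C1-C9 drops to a single bond. The ring has a nitrogen-nitrogen double bond between N3 and N8, and the formal charges are gone.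

To read the path in numbers, note that here the level is B3LYP-D3(BJ)/def2-SVP in the gas phase, energies are told in electronic energy and a barrier is measured from the complex of the two partners, save where something else is named, and that charges are IAO charges and bond orders are Wiberg bond orders in the IAO basis. Now look at C2 with C1, and N8 with C9. 4% into the stretch of the path in which the bonds change, the electronic energy at B3LYP-D3(BJ)/def2-SVP in the gas phase stands at 8.4 kcal/mol above the complex of the two partners; C2-C1 is 2.64 Å long (bond order 0.06), N8-C9 is 2.62 Å long (0.05).

What does the top of the climb cost? The calculation finds a barrier that comes to 16.3 kcal/mol above the complex of the two partners, in electronic energy at B3LYP-D3(BJ)/def2-SVP in the gas phase. Beside it stands a barrier that comes to 18.4 kcal/mol above the complex of the two partners, in electronic energy at ωB97M-V/def2-TZVP//B3LYP-D3(BJ)/def2-SVP in the gas phase. Where on the stretch does the transition state lie? The transition state lies at 35% of the stretch of the path in which the bonds change. Is that transition state early or late? Early or late is judged here by the bond orders: on average the two forming bonds have come 31% of their way at the transition state (early under 40%, late over 60%), which makes it early; the place on the way, in per cent of the stretch, is a second measure. Along the path the bonds change in one stage.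

Back to C2-C1 and N8-C9, the two new bonds. 99% into the stretch of the path in which the bonds change, the electronic energy at B3LYP-D3(BJ)/def2-SVP in the gas phase stands at 24.1 kcal/mol below the complex of the two partners; C2-C1 is 1.57 Å long (bond order 0.97), N8-C9 is 1.66 Å long (0.85). From the point at 99% of that stretch the energy has 6.2 kcal/mol yet to fall to the minimum at the product end of the path. The step has a reaction energy that comes to -30.3 kcal/mol between the minima at the two ends of the path, in electronic energy at B3LYP-D3(BJ)/def2-SVP in the gas phase. B3LYP-D3(BJ)/def2-SVP puts this step's reaction energy too high: on the same geometries ωB97M-V/def2-TZVP gives -38.4 kcal/mol.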